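Let us name the bonds by their labels, and here is the reaction as drawn: `C1C(c2c(cc(Cl)cc2)Cl)=NN(/C(=N\OC(=O)[CH:9]=[CH2:3])C)[C@@H]1c1ccc(cc1)C(F)(F)F.C[CH:7]C>>c1(Cl)cc(Cl)c(cc1)C1=NN(/C(=N\OC([CH:9][CH2:3][CH:7](C)C)=O)C)[C@H](c2ccc(C(F)(F)F)cc2)C1`. What has to be made? One new bond, C3-C7, joining the two partners. What has to be broken? Nothing comes apart: the two alkene carbons stay joined, and C3-C9 turns into a single bond. The step is an attack of a carbon radical on the unsubstituted end of an alkene that bears a carbonyl group.

Now look at the atoms involved. C3 is the methylene end and carries two hydrogens. C9 carries one hydrogen and the carbon of the carbonyl group. C7 is the radical carbon of the isopropyl radical, with two methyl groups and one hydrogen on it. In the product, C7 is bonded to C3, and the radical centre is drawn on C9, next to the carbonyl carbon.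

So you have two geometric questions. How close do C3 and C7 come at the saddle point, and how much has the double bond changed there? Take the double bond in the substrate as your reference: the computation finds a C3-C9 distance of 1.33 Å at the reactant end of the path. The saddle point then shows C3-C7 measuring 2.31 Å in the transition structure, with C3-C9 at 1.35 Å at the transition state. On the other side of it stand C3-C7 measuring 1.55 Å at the end of the path and C3-C9 measuring 1.48 Å at the end of the path.

Now for the energies. Here, gas-phase free energy (low modes treated after Grimme, 1 atm and 298 K) is meant, measured from the partners' complex. A neural network potential named OrbMol v2 yielded the energies and coordinates. How high is the climb? This addition has a barrier that comes to 7.1 kcal/mol. And what separates the two sides of the step? You get a -22.1 kcal/mol reaction energy between the two end minima. Only one starting arrangement and conformer of the partners was followed. The potential stands in for ωB97M-V/def2-TZVPD.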